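I start at the reactant end, with the two molecules as drawn and every bond where the drawing puts it. The step reads `N#Cc1cccc([C:1]#[CH:4])c1.C[BH:7]C>>C[B:7](C)[C:1](c1cccc(C#N)c1)=[CH2:4]`. The step drawn here, read from left to right, is a hydroboration of an alkyne by a free monomeric borane, boron and hydrogen adding to one side over four centres.

I take the left side atom by atom. The first molecule is `[CH:4]#[C:1]c1cccc(C#N)c1`. Its ring has six atoms and carries two groups, with one ring carbon between them. One group is the cyano group. The other is the carbon pair C1 and C4. C1 is bonded to the ring. C4 is the end carbon and carries one hydrogen. C1-C4 is drawn as a triple bond. The second molecule is `C[BH:7]C`. Its boron, B7, carries two methyl groups and H7. No atom in either molecule carries a formal charge.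

Now the right side, `[CH2:4]=[C:1]([B:7](C)C)c1cccc(C#N)c1`. B7 is bonded to C1, the carbon that carries the ring. The former H7 is bonded to C4, which now carries two hydrogens. C1-C4 is drawn as a double bond. The cyano group and the methyl groups are drawn alike on both sides.

I write down my list. C1-B7 is a new bond. C4-H7 is a new bond. B7-H7 breaks. That makes two bonds that form and one that breaks, all among the four atoms C1, C4, B7 and H7. I stick to that list.

Next I fix my terms. By bond order is meant the Wiberg bond order in the IAO basis, by charge the IAO charge. Unless something else is named, an energy here is an electronic energy at B3LYP-D3(BJ)/def2-SVP in the gas phase and a barrier is counted from the complex of the two partners.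

I put my eye on C1, B7 and H7. 25% into the stretch of the path in which the bonds change, the electronic energy at B3LYP-D3(BJ)/def2-SVP in the gas phase stands at 6.5 kcal/mol above the complex of the two partners; C1-B7 is 2.04 Å long (bond order 0.31), C4-H7 is 2.05 Å long (0.05), B7-H7 is 1.23 Å long (0.85).

Where does the transition state lie? The transition state lies at 41% of the stretch of the path in which the bonds change.

How high does it stand? The calculation finds a barrier that comes to 7.9 kcal/mol in electronic energy above the complex of the two partners at B3LYP-D3(BJ)/def2-SVP in the gas phase. Beside it I set a barrier that comes to 8.3 kcal/mol in electronic energy above the complex of the two partners at ωB97M-V/def2-TZVP//B3LYP-D3(BJ)/def2-SVP in the gas phase.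

How far have the bond changes come at that point? Judged by how far the bond changes have come at the transition state, 30% on average (under 40% early, over 60% late), the transition state is early; the per cent of the stretch says where it lies on the way, which is another measure. The path has a single stage.

I commit to that and go on to C4 and H7, with B7 in view. 73% into the stretch of the path in which the bonds change, the electronic energy at B3LYP-D3(BJ)/def2-SVP in the gas phase stands at 11.0 kcal/mol below the complex of the two partners; C1-B7 is 1.57 Å long (bond order 0.84), C4-H7 is 1.14 Å long (0.79), B7-H7 is 1.72 Å long (0.14). At 73% of that stretch the path is not yet at its end: the energy there lies 35.2 kcal/mol above the minimum at the product end of the path. The calculation finds a reaction energy that comes to -46.2 kcal/mol in electronic energy between the minima at the two ends of the path at B3LYP-D3(BJ)/def2-SVP in the gas phase.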